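Our eyes go to the step as drawn: `C=[CH:3][C:9](=[O:8])/[N:2]=[C:5](/N)O>>C=[CH:3][C:5](N)(O)[N:2]=[C:9]=[O:8]`. The forecaster thought of a shift of the vinyl carbon C3 across N2. It pictured C3, C9, N2 and C5 as a cyclic transition state.

Let us read the atoms along the chain, slowly, the way we would with a marker in hand. C3 is the inner carbon of the vinyl group and is bonded to the carbonyl carbon C9, which also carries O8. C9 is bonded to N2, and N2 is double-bonded to C5. C5 carries an amino group and a hydroxyl group. Across the arrow, C9-C3 breaks and C5-C3 forms. C5-N2 drops to a single bond and C9-N2 rises to a double bond. We end up with C9 as the central carbon of an isocyanate, and with C5 joined by four single bonds to N2, C3, the amino group and the hydroxyl group.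

The forecaster reasoned that such a shift of a vinyl carbon would be geometrically awkward and electronically unfavourable. The forecaster argued that the amino and hydroxyl groups would make C5 a poor acceptor for the incoming carbon. It expected that to add to the barrier. It thought the pi system of the vinyl group might lend some stabilisation to the partly bonded carbon. The forecaster reasoned that amide-type conjugation between the carbonyl group and N2 would be lost once C5 became saturated. It expected the isocyanate to repay only part of that. The forecaster judged the step clearly uphill. The forecaster concluded that the transition state would be late and would resemble the product. It reasoned that both partial bonds to the migrating carbon would be stretched. The forecaster expected the breaking bond C9-C3 to be somewhat longer than the forming bond C5-C3.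

We now turn to the calculation, and one convention comes with it. The level is ωB97M-V/def2-TZVP//B3LYP-D3(BJ)/def2-SVP in the gas phase and the energies are given in electronic energy, unless something else is named; a barrier is counted from the minimum at the reactant end of the path. How high is the climb? The calculation puts it at a 79.0 kcal/mol barrier in electronic energy above the minimum at the reactant end of the path at ωB97M-V/def2-TZVP//B3LYP-D3(BJ)/def2-SVP in the gas phase. The blind forecast of 46.0 kcal/mol for the barrier in electronic energy above the minimum at the reactant end of the path at ωB97M-V/def2-TZVP//B3LYP-D3(BJ)/def2-SVP in the gas phase was 33.0 kcal/mol too low. Beside it stands a reaction energy in electronic energy between the minima at the two ends of the path at ωB97M-V/def2-TZVP//B3LYP-D3(BJ)/def2-SVP in the gas phase that comes to 24.3 kcal/mol. The path has a single stage.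

Now the geometry, beginning with the bond that must break. The optimised structure starts from C9-C3 at 1.48 Å at the reactant end of the path. At the saddle point we find C9-C3 at 1.91 Å at the transition state. The forecast of 2.10 Å for C9-C3 was 0.19 Å too long. The new bond comes next, with C5-C3 at 1.99 Å. The forecast of 1.95 Å for C5-C3 was 0.04 Å too short, which counts as a hit. The guess that C9-C3 would be longer than C5-C3 at the transition state does not hold: the breaking bond is the shorter of the two. The finished bond has C5-C3 at 1.53 Å at the product end of the path.

We move from distances to electron bookkeeping, and here charges are IAO charges and bond orders are Wiberg bond orders in the IAO basis, at B3LYP-D3(BJ)/def2-SVP. The two bonds to the migrating atom carry a C5-C3 bond order of 0.42 at the transition state and a C9-C3 bond order of 0.43. The rest of the frame shows a C9-N2 bond order of 1.52, a C9-O8 bond order of 1.81 and a C5-N2 bond order of 1.04. The migrating atom itself has a charge of -0.16 e on C3 at the reactant end of the path and a charge of -0.31 e on C3 at the transition state. The carbon it leaves has a charge of 0.41 e on C9 at the reactant end of the path and a charge of 0.47 e on C9 at the transition state. The carbon it goes to has a charge of 0.50 e on C5 at the reactant end of the path and a charge of 0.51 e on C5 at the transition state.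

How far have the bonds come at the top of the climb? C5-C3 has made 43% of its change in bond order, and C9-C3 has made 59% of its change in bond order. On average the two forming and breaking bonds stand at 51% of their change in bond order, with a synchronicity of 0.84 at the transition state. The blind forecast that the transition state would be late does not hold: the transition state is central.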